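A: Take this step: `c1(OC)c(-c2n(CC(=O)NCCN)c([nH:4][c:5](c2)=[O:3])=S)ccc(OC)c1.[OH2:1]>>c1c(-c2n(c(=S)[n:4][c:5](c2)[OH:3])CC(NCCN)=O)c(OC)cc(OC)c1.[OH2:1]`. The forecaster pictured one water molecule bridging N4 and O3.

B: What was it working from?

A: The forecaster was given the structures, the changing bonds, the method and the questions, and no number.

B: And what is drawn?

A: What happens here is a proton shift from a nitrogen to the oxygen of the carbonyl group beside it, with water carrying the proton.

B: What does the bridge buy?

A: The forecaster reasoned that the bridge would lower the cost greatly. It pictured H4 passing to O1 and H1 passing to O3 in one event.

B: What about the two sides of the step?

A: The forecaster expected the reactants to be well stabilised, with water sitting in a pocket. It reasoned that the hydroxy product would give up the strong carbonyl and should lie uphill.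

B: Does the rest of the molecule matter?

A: The neighbouring thiocarbonyl group should make N4-H4 more acidic and should lower the barrier slightly. The forecaster judged the aryl group and the side chain remote. The forecaster reasoned that in the gas phase nothing would stabilise a separation of charge. It concluded with a single figure for the barrier.

B: What should the transition state look like?

A: The uphill product should mean a somewhat late transition state, with both protons near the midpoint of their transfers. The forecaster expected the acidic N4-H4 bond to be well stretched. The basic carbonyl oxygen O3 should pull H1 away from water, and that should leave H1-O1 stretched too.

B: What does the calculation say?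

A: The coordinates and energies come from OrbMol v2, which is a neural network potential. The potential imitates ωB97M-V/def2-TZVPD. Each electronic energy holds a correction from a small network taught on similar steps at the potential's target DFT level. The zero is the complex of the two partners, in gas-phase electronic energy.

B: How high is the barrier?

A: The calculation finds a barrier that comes to 18.5 kcal/mol. The blind guess of 19.0 kcal/mol for the barrier proved 0.5 kcal/mol too high. One arrangement and conformer of the partners was followed, and a lower one may exist.

B: And the product side?

A: Next comes a reaction energy of 7.0 kcal/mol between the path's two minima, where the products remain together as one complex.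

B: Take the two bonds that form, O3-H1 and H4-O1.

A: The transition state has O3-H1 of length 1.24 Å at the transition state and H4-O1 at 1.18 Å at the transition state. H4-O1 at the saddle, 1.18 Å, is shorter than O3-H1, 1.24 Å. The product has O3-H1 at 0.99 Å at the end of the path and H4-O1 at 0.98 Å at the product end.

B: How far has each bond changed at the transition state?

A: Bond orders are Wiberg values, computed with GFN2-xTB. The two bonds that form carry an O3-H1 bond order of 0.39 at the saddle and an H4-O1 bond order of 0.51. The two bonds that break carry an N4-H4 bond order of 0.36 and an H1-O1 bond order of 0.45. Around C5 stand a C5-N4 bond order of 1.28 and a C5-O3 bond order of 1.39.

B: Now the lengths of the breaking bonds. Take N4-H4.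

A: The optimised structures give N4-H4 at 1.02 Å in the path's first minimum and N4-H4 at 1.33 Å at the saddle point. The forecast of 1.29 Å for N4-H4 came out 0.04 Å too short.

B: And the bond inside the water, H1-O1?

A: In the calculation it has an H1-O1 distance of 0.97 Å at the path's reactant end and H1-O1 at 1.20 Å at the saddle point. The forecast of 1.22 Å for H1-O1 lay 0.02 Å too long. Zero-point energy is missing from the electronic energies, while a hydrogen moves in this step.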